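Which bonds are made and broken in the step `Br/[CH:2]=[CH:4]/[CH2:3][N:5]=[N+:6]=[N-:9]>>Br[C@@H:2]([N:9]=[N+:6]=[N-:5])[CH:4]=[CH2:3]`, and what stands at the reacting atoms on each side?

N9-C2 forms and N5-C3 breaks. As drawn, from left to right, this step is a [3,3]-sigmatropic shift of an allylic azide (Winstein rearrangement). The reactant is an open-chain azide: its azide group is bound through N5 to the methylene carbon C3, and bromine stands on the alkene carbon C2, drawn trans to C3 across the C2-C4 double bond. The product is an isomer of the reactant, with its azide group bound through N9 to the bromine-bearing carbon C2, and with C3 as a terminal methylene carbon. C2-C4 drops to a single bond, and C3-C4 rises to a double bond. N9 is the terminal nitrogen of the reactant, and N5 is the terminal nitrogen of the product. The formal negative charge stands on N9 in the reactant and on N5 in the product. In the product C2 is a stereocentre, drawn as a single enantiomer.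

Both reaction energies are taken between the reactant and the product, each at its lowest located minimum, the reactant side's energy being taken off the product side's; the class is one in which one molecule becomes another; the geometries, the harmonic frequencies and the energies all come from one level, B3LYP-D3(BJ)/def2-SVP in the gas phase. The correction of this step is -0.1 kcal/mol: its reaction energy is -1.7 kcal/mol in electronic energy and -1.8 kcal/mol with zero-point energy. Zero-point energy is what vibrations hold even at absolute zero; as many molecules leave as entered, and what changes is how stiff the vibrations are. Leaving the class aside and counting all 14,077 computed steps in which one molecule becomes another, none larger than 26 non-hydrogen atoms, the median of the corrections is 0.0 kcal/mol and four in five fall between -0.9 kcal/mol and +1.8 kcal/mol; so a step of no known class is estimated by its electronic reaction energy unchanged, with 1.8 kcal/mol as the margin. Set apart as this class, 108 counted steps show a median correction of -0.5 kcal/mol, with -0.9 kcal/mol to -0.3 kcal/mol for four in five; the step told here stands over that range. On a further step of the class the estimate of the reaction energy with zero-point energy is its electronic reaction energy less 0.5 kcal/mol, give or take 0.4 kcal/mol (how far that range reaches from its median); neither margin says how accurate a reaction energy is at this level: each measures the spread of the correction. This step by the coarser rule: -1.7 kcal/mol unchanged, against -1.8 kcal/mol from the calculation, a gap of 0.1 kcal/mol, inside that rule's margin of 1.8 kcal/mol. The class's rule on this step: -1.7 kcal/mol less 0.5 kcal/mol gives -2.2 kcal/mol, 0.4 kcal/mol from the computed -1.8 kcal/mol, inside the class's margin of 0.4 kcal/mol; here the coarser rule comes nearer; a step beyond the end of the class's range that lies nearer the median can still lie inside the class's margin, which is that range's longer side.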